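How high is the barrier in `[SH-:7].Cc1ccc(C[S@+:8](C)[CH3:4])cc1>>[SH:7][CH3:4].Cc1ccc(C[S:8]C)cc1`, and what does its transition state look like?

Seeing these structures, the forecaster thought of the methyl carbon C4 as the point of attack, with the sulfur anion coming in and a neutral sulfide going out. Let us pin that picture to the drawing. As drawn, from left to right, this step is a bimolecular nucleophilic substitution at an onium salt by an anion. Partner A is `[SH-:7]`, which bears S7, and partner B is `Cc1ccc(C[S+:8](C)[CH3:4])cc1`, which bears C4 and S8. Look at the drawn atoms with me. S7 carries a hydrogen and a formal negative charge. S8 carries a formal positive charge and is bonded to three carbons: the methyl carbon C4, a second methyl carbon and the benzylic carbon. So S7-C4 forms and C4-S8 breaks, and the methyl group passes from one sulfur to the other. The products are `CS` and `CSCc1ccc(C)cc1`.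

The forecaster reasoned that the positive charge on S8 had already polarised and weakened C4-S8. It reasoned that the neutral sulfide should be a good leaving group. The soft, polarisable anion was thought to be well matched to the soft methyl carbon. The forecaster expected ion pairing to stabilise the complex of the two partners, and it reasoned that a barrier counted from that complex should be somewhat raised by this. From these points the forecaster guessed a number for the barrier.

For the transition state, the forecaster reasoned that the step should release energy as the charges cancelled, and that the transition state should therefore be early. The forecaster expected S7-C4 to stand longer than C4-S8 at that point, and it guessed a stretched value for each.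

Now we can turn to the calculation, one item at a time. Energies are given in electronic energy at M06-2X/def2-TZVP//B3LYP-D3(BJ)/ma-def2-SVP (with p functions on hydrogen) in a conductor-like polarizable continuum model of acetonitrile and a barrier is counted from the complex of the two partners, unless something else is named; the geometries were optimised in that medium too. Across the whole step the calculation has a reaction energy of -17.3 kcal/mol between the minima at the two ends of the path, in electronic energy at M06-2X/def2-TZVP//B3LYP-D3(BJ)/ma-def2-SVP (with p functions on hydrogen) in a conductor-like polarizable continuum model of acetonitrile. Along the path the bonds change in one stage. Your first question was the climb, and here the calculation gives a barrier that comes to 22.0 kcal/mol above the complex of the two partners, in electronic energy at M06-2X/def2-TZVP//B3LYP-D3(BJ)/ma-def2-SVP (with p functions on hydrogen) in a conductor-like polarizable continuum model of acetonitrile. The blind forecast of 11.0 kcal/mol for the barrier in electronic energy above the complex of the two partners at M06-2X/def2-TZVP//B3LYP-D3(BJ)/ma-def2-SVP (with p functions on hydrogen) in a conductor-like polarizable continuum model of acetonitrile came out 11.0 kcal/mol too low.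

Next, take the bond that breaks. The calculation starts from C4-S8 measuring 1.81 Å at the reactant end of the path. The optimised saddle point has C4-S8 measuring 2.28 Å at the transition state. The forecast of 2.25 Å for C4-S8 came out 0.03 Å too short, which counts as a hit.

The incoming sulfur comes next. The path finishes with S7-C4 measuring 1.83 Å at the product end of the path. The optimised saddle point has S7-C4 measuring 2.54 Å at the transition state. The forecast of 2.45 Å for S7-C4 came out 0.09 Å too short, which counts as a hit. C4-S8 at the transition state, 2.28 Å, is shorter than S7-C4, 2.54 Å.

Lengths are one measure, and electrons give us another. Bond orders are Wiberg bond orders in the IAO basis and charges are IAO charges, at B3LYP-D3(BJ)/ma-def2-SVP (with p functions on hydrogen). The incoming sulfur shows -1.00 e on S7 at the reactant end of the path and -0.72 e on S7 at the transition state. The methyl carbon shows -0.49 e on C4 at the reactant end of the path and -0.35 e on C4 at the transition state. The departing sulfur shows 0.72 e on S8 at the reactant end of the path and 0.36 e on S8 at the transition state. For the molecules as wholes, partner A has given up 0.36 e of charge at the transition state, and partner B has taken up 0.36 e of charge at the transition state.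

That leaves the look of the transition state. The computed structure has a bond order of 0.43 for S7-C4 at the transition state and a bond order of 0.51 for C4-S8. S7-C4 has covered 41% of the way to its product bond order, and C4-S8 has covered 49% of the way to its product bond order. On average the two forming and breaking bonds stand at 45% of their change in bond order. The blind forecast that the transition state would be early does not hold: the transition state is central.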